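`c1ccc(O[C:2]([CH:5]=[C:1]=[O:3])=[O:7])cc1.COC[CH:10]=[O:6]>>COC[C@@H:10]1[O:7][C:2](Oc2ccccc2)=[CH:5][C:1](=[O:3])[O:6]1`

`c1ccc([C:2]([CH:5]=[C:1]=[O:3])=[O:7])cc1.COC[CH:10]=[O:6]>>COC[C@H:10]1[O:7][C:2](c2ccccc2)=[CH:5][C:1](=[O:3])[O:6]1`

Taken from left to right as drawn, each of the two reactions is a [4+2] cycloaddition of an alpha-oxoketene with a carbonyl compound to a 1,3-dioxin-4-one.

The two reactions differ in one group, the one on C2: the phenoxy member carries a phenoxy group there, in which an oxygen atom joins C2 to a phenyl ring, and the phenyl member carries a phenyl group, whose ring carbon is bonded to C2 directly. On the left-hand side of each member stand two molecules. One is the alpha-oxoketene, in which C5 links C1, doubly bonded to O3, with C2, doubly bonded to O7. The other, identical in both members, is methoxyacetaldehyde, whose aldehyde carbon C10 is doubly bonded to O6 and carries a methoxymethyl group. On the right-hand side of each member stands a single molecule with a six-membered ring. That ring runs from C10 through O7, C2, C5, C1 and O6 back to C10. The right-hand side has two bonds that the left-hand side lacks: O7-C10 forms, and C1-O6 forms. O7-C2 drops to a single bond, C5-C1 drops to a single bond, and C10-O6 drops to a single bond, while C2-C5 rises to a double bond. No bond is gone altogether. On the left-hand side, the changed group sits on C2, the carbonyl carbon that holds O7. On the right-hand side, it sits on that atom as the ring carbon between O7 and C5. On both sides its place is on an atom whose bonds change, with O7 and C5 next to that atom and C1 and C10 further off.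

The reaction energies compared are electronic ones, for the gas phase; for both members the reaction energy is taken between the separate, relaxed molecules of the two sides, right-hand side less left-hand side; which member has the lower, that is the more negative, reaction energy is said only for differences above 1.0 kcal/mol; the structures of reactants and products were optimised once, at B3LYP-D3(BJ)/def2-SVP, and both levels use them. The phenoxy member has a reaction energy of -24.3 kcal/mol at M06-2X/def2-TZVP, the phenyl member one of -35.2 kcal/mol; the difference comes to 10.9 kcal/mol, and the lower value belongs to the phenyl member. The phenoxy member's reaction energy at ωB97M-V/def2-TZVP amounts to -23.0 kcal/mol, the phenyl member's to -33.2 kcal/mol; the difference comes to 10.2 kcal/mol, and the lower value belongs to the phenyl member. On paper, the phenyl member's reaction forwards and the phenoxy member's backwards add up to an exchange, whose energy is the phenyl member's reaction energy less the phenoxy member's. The phenoxy member's reaction energy shifts by +1.3 kcal/mol between M06-2X/def2-TZVP and ωB97M-V/def2-TZVP; the phenyl member's shifts by +2.0 kcal/mol; the difference was -10.9 kcal/mol and becomes -10.2 kcal/mol: a change of 0.7 kcal/mol. The count for this class covers 828 pairs built from 470 reactions: signs aside, the median is 1.9 kcal/mol for a reaction energy's shift and 0.3 kcal/mol for a difference's change, and 0.5 kcal/mol bounds the change in eight pairs out of ten; of 571 pairs with a lower member at M06-2X/def2-TZVP, that member is still the lower at ωB97M-V/def2-TZVP in 531, the other one in none, and the call is too close in 40; this pair was itself counted for the class. If a further pair from the class is to be judged, take the difference as it stands at M06-2X/def2-TZVP and use that value at ωB97M-V/def2-TZVP: eight pairs out of ten stay within 0.5 kcal/mol; the lower member stays the lower in 531 of 571 pairs that can be ranked; single reaction energies are shifted at least twice as much, 1.9 kcal/mol against 0.3 kcal/mol in the median; agreement between the two settings is counted; the accuracy of either level is a separate matter. Held against that rule, this pair's difference changes by 0.7 kcal/mol, outside the rule's 0.5 kcal/mol; the phenyl member stays the lower member, at M06-2X/def2-TZVP and at ωB97M-V/def2-TZVP.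

How often such an estimate holds was counted on some computed cases of the class; for further cases it may hold less often.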